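Which bonds have to be made and broken here, and between which labelled atoms? Read them off the reaction as drawn: `C1CC(/[CH:6]=[CH:8]\[CH2:3][SiH3:4])C1>>C1CC([C@@H:6]([SiH3:4])[CH:8]=[CH2:3])C1`. As drawn, from left to right, this step is a 1,3-silyl shift of an allylsilane.

Start with silicon. In the reactant, Si4 carries three hydrogens, and its one bond to carbon is Si4-C3. That bond breaks. The new bond to silicon is Si4-C6, which forms at the other end of the three-carbon chain C3, C8, C6.

What sits along that chain in the reactant? C3 is a methylene carbon, joined to Si4 and to C8. C8 bears one hydrogen and is joined to C6 by a double bond. C6 also bears one hydrogen, and its remaining bond goes to a cyclobutyl group, a ring of four carbons. As drawn, the double bond is cis, with the cyclobutyl group on C6 and the silylmethyl group on C8 on the same side.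

And the two carbon-carbon bonds of the chain? C3-C8 rises to a double bond. C8-C6 drops to a single bond. The cyclobutane ring is drawn the same on both sides, and each of its bonds stays as it is.

What does each reacting atom bear in the product? C6 now carries four different groups: its hydrogen, the silyl group, the cyclobutyl group and the new vinyl group, and the drawing gives this stereocentre a defined configuration. C8 is the inner carbon of that vinyl group, with its one hydrogen, and C3 is its methylene end, with two hydrogens.

The geometries come from B3LYP-D3(BJ)/def2-SVP; the barriers, electronic energies in the gas phase, count from the reactant at its lowest located minimum. Between B3LYP-D3(BJ)/def2-SVP and B3LYP-D3(BJ)/def2-TZVP this step's barrier moves by -1.4 kcal/mol: from 51.4 kcal/mol to 50.0 kcal/mol. That move has a median of -1.3 kcal/mol in its class (138 steps computed alike) and runs from -1.6 kcal/mol to -0.9 kcal/mol in eight of ten: this step lies inside that span. Add the class's median to a barrier at B3LYP-D3(BJ)/def2-SVP: in eight of ten or more of these steps the sum lay within 0.4 kcal/mol of the barrier at B3LYP-D3(BJ)/def2-TZVP; on a next step of the class allow for as much. This step's own sum, 50.1 kcal/mol, misses its barrier at B3LYP-D3(BJ)/def2-TZVP by 0.1 kcal/mol: within the allowance; with nothing added the two barriers lie 1.4 kcal/mol apart; this step is one of the 138 steps counted.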